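The bonds to make and break, named by atom label, start from this drawing: `FC(F)(F)[C:3]#[N+:5][O-:4].CC(=O)[C:2]#[CH:8]>>CC(=O)[c:2]1[c:3](C(F)(F)F)[n:5][o:4][cH:8]1`. The step drawn here, read from left to right, is a 1,3-dipolar cycloaddition of a nitrile oxide to an alkyne. On the left stands the nitrile oxide `[O-:4][N+:5]#[C:3]C(F)(F)F`, a chain of C3, N5 and O4. C3 is triple-bonded to N5, N5 carries the formal plus charge, and O4 carries the formal minus charge. C3 also bears the trifluoromethyl group. The alkyne is the ketone `[CH:8]#[C:2]C(C)=O`. Its C2 bears the acetyl group, and its C8 is the terminal carbon, with one hydrogen. Two bonds form: C3-C2 joins the two carbons, and O4-C8 joins the oxygen end of the nitrile oxide to the terminal alkyne carbon. Nothing is drawn as breaking. C3-N5 and C2-C8, each triple on the left, become bonds of the new ring. That ring has five atoms, C2, C3, N5, O4 and C8, and carries no formal charges. In the product `CC(=O)[c:2]1[cH:8][o:4][n:5][c:3]1C(F)(F)F`, the acetyl group on C2 and the trifluoromethyl group on C3 stand on neighbouring ring carbons, and C8 with its hydrogen is bonded to O4. Nothing was optimised in a solvent model: the gas-phase geometries are kept, and the energy in such a model is computed on them as they are; every barrier here is an electronic energy at B3LYP-D3(BJ)/def2-SVP; as its zero a barrier has the separated molecules. This step has a barrier of 7.2 kcal/mol in the gas phase and one of 9.0 kcal/mol in a conductor-like polarizable continuum model of acetonitrile, and the shift is +1.8 kcal/mol. Across the 285 steps counted in this class, this change of medium moves the barrier by +2.0 kcal/mol in the median; +1.1 kcal/mol to +2.9 kcal/mol covers eight of ten steps; this step is one of the counted; it lies within that span. Where a further step of this class comes in, the class's rule gives that step's barrier in the conductor-like model of acetonitrile as the one in the gas phase plus 2.0 kcal/mol; the margin that goes with the estimate is 0.9 kcal/mol (so far does the span reach from its median); the margin tells how well the one medium's barrier can stand in for the other's, nothing on the continuum model's accuracy. On the present step 7.2 kcal/mol plus 2.0 kcal/mol comes out at 9.2 kcal/mol, and the calculation in the conductor-like model of acetonitrile has 9.0 kcal/mol, and that leaves 0.2 kcal/mol, inside the margin; with nothing added the gap would be 1.8 kcal/mol.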